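`c1ccc(O[C:7]([CH:3]=[C:1]=[O:2])=[O:4])cc1.C[C:10]#[C:6]C`

Two new bonds have to be made: O4-C10 and C1-C6. No bond is drawn as breaking outright, and no atom leaves. The rest is a reshuffling of bonds already there: O4-C7 drops to a single bond, C3-C1 drops to a single bond, C10-C6 drops to a double bond, and C7-C3 rises to a double bond. Every member starts from a ketene unit attached to the carbonyl carbon C7, and every member meets the same partner, `CC#CC`. For the phenoxy member the whole change reads `c1ccc(O[C:7]([CH:3]=[C:1]=[O:2])=[O:4])cc1.C[C:10]#[C:6]C>>C[c:10]1[o:4][c:7](Oc2ccccc2)[cH:3][c:1](=[O:2])[c:6]1C`. The product, `C[c:10]1[o:4][c:7](Oc2ccccc2)[cH:3][c:1](=[O:2])[c:6]1C`, is drawn with a six-membered ring holding one oxygen. Its ring runs through O4, C7, C3, C1, C6 and C10, and the other four products carry that same ring.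

What differs from member to member is the group on C7. That carbon carries O4, and O4 is one end of a new bond, which puts the varied group directly on an atom of the new ring. The drawings fall into three groups. In `[O:2]=[C:1]=[CH:3][C:7](=[O:4])Oc1ccccc1`, the phenoxy member, the group is joined to C7 through an oxygen. The other four join it through carbon. Two of those carry a benzene ring with halogen on it: the 3,5-difluorophenyl member, `O=C=CC(=O)c1cc(F)cc(F)c1`, and the 3-chlorophenyl member, `O=C=CC(=O)c1cccc(Cl)c1`. The remaining two carry a saturated carbon: the cyclopentyl member, `O=C=CC(=O)C1CCCC1`, and the dimethoxymethyl member, `COC(OC)C(=O)C=C=O`, whose carbon bears two oxygens.

How high is the climb to the transition state for each of these? Does the oxygen link set the phenoxy member apart, do the two halogenated rings travel as a pair, and how do the two saturated groups compare? For all that comes next, unless something else is named, an energy here is an electronic energy at ωB97M-V/def2-TZVP on geometries from B3LYP-D3(BJ)/def2-SVP in the gas phase, and a barrier is counted from the complex of the two partners.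

Start with the two halogenated rings: the lowest barriers in electronic energy above the complex of the two partners at ωB97M-V/def2-TZVP//B3LYP-D3(BJ)/def2-SVP in the gas phase in the series are about the same: 25.4 kcal/mol for the 3,5-difluorophenyl member and 26.0 kcal/mol for the 3-chlorophenyl member. Now set the phenoxy member beside the cyclopentyl member: the barrier in electronic energy above the complex of the two partners at ωB97M-V/def2-TZVP//B3LYP-D3(BJ)/def2-SVP in the gas phase for the phenoxy member, 28.5 kcal/mol, is higher than that for the cyclopentyl member, 27.2 kcal/mol. That leaves the dimethoxymethyl member, where the calculation arrives at a 27.5 kcal/mol barrier in electronic energy above the complex of the two partners at ωB97M-V/def2-TZVP//B3LYP-D3(BJ)/def2-SVP in the gas phase for the dimethoxymethyl member. The five barriers cover a range of 3.1 kcal/mol between the lowest and the highest value of the barrier in electronic energy above the complex of the two partners at ωB97M-V/def2-TZVP//B3LYP-D3(BJ)/def2-SVP in the gas phase in the series.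

Which other quantity moves from member to member along with these barriers? Does the energy of the whole ring closure do so? In rising order of the reaction energy in electronic energy between the minima at the two ends of the path at ωB97M-V/def2-TZVP//B3LYP-D3(BJ)/def2-SVP in the gas phase: the cyclopentyl member, -50.7 kcal/mol, and the 3,5-difluorophenyl member, -50.3 kcal/mol, and the dimethoxymethyl member, -50.1 kcal/mol, and the 3-chlorophenyl member, -49.9 kcal/mol, about the same; the phenoxy member, -37.2 kcal/mol.

Next come the transition states themselves, and for them by bond order is meant the Wiberg bond order in the IAO basis, by charge the IAO charge, at B3LYP-D3(BJ)/def2-SVP. The transition state is early in all five members. How long is the new C1-C6 contact in each member? In rising order of the length of C1-C6 at the transition state: the phenoxy member, 1.80 Å; the 3,5-difluorophenyl member, 1.87 Å, and the 3-chlorophenyl member, 1.87 Å, about the same; the cyclopentyl member, 1.92 Å, and the dimethoxymethyl member, 1.94 Å, about the same. Does this distance go along with the barrier?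

Among the five members, in four of the seven pairs that differ in both, the lower barrier in electronic energy above the complex of the two partners at ωB97M-V/def2-TZVP//B3LYP-D3(BJ)/def2-SVP in the gas phase goes with the shorter C1-C6 distance at the transition state, in the other three with the longer: the two do not go one way together.

Now the two new bonds side by side. Which of them has come further in the phenoxy member and in the dimethoxymethyl member? C1-C6 is further along than O4-C10 at the transition state of the phenoxy member, and at the transition state of the dimethoxymethyl member, C1-C6 is further along than O4-C10. How much change have the new bonds made in those two members? The two forming bonds have made 31% of their change in bond order on average at the transition state of the phenoxy member, while the two forming bonds have made 26% of their change in bond order on average at the transition state of the dimethoxymethyl member.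

How evenly do the two new bonds change across the groups? For the oxygen link and the halogenated rings the calculation has a synchronicity of 0.30 at the transition state of the phenoxy member, a synchronicity of 0.35 at the transition state of the 3,5-difluorophenyl member and a synchronicity of 0.36 at the transition state of the 3-chlorophenyl member. For the two saturated groups it has a synchronicity of 0.42 at the transition state of the cyclopentyl member and a synchronicity of 0.45 at the transition state of the dimethoxymethyl member.

One atom remains to ask about: C1, the ketene carbon that takes the new bond to C6. What charge does it carry in each member? In rising order of the charge on C1 at the transition state: the phenoxy member, 0.37 e; the 3,5-difluorophenyl member, 0.40 e, and the 3-chlorophenyl member, 0.40 e, and the cyclopentyl member, 0.40 e, and the dimethoxymethyl member, 0.41 e, about the same.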